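Which bonds have to be made and broken in `Clc1ccc[n:3]c1.FC(F)(F)[C:8](=[O:1])[O:5][OH:9]>>Clc1ccc[n+:3]([O-:9])c1.FC(F)(F)[C:8]([OH:1])=[O:5]`? N3-O9 and H9-O1 form, and O9-H9 and O9-O5 break.

The step drawn here, read from left to right, is an oxidation of a pyridine at nitrogen to its N-oxide by a peracid.

What do the two structures on the left offer for this? In the peracid, O5 and O9 make up the peroxy link, H9 is bonded to O9, and C8 bears O1, O5 and the trifluoromethyl group. In the pyridine, N3 is a member of the six-membered ring, and one ring carbon lies between N3 and the carbon that bears the chlorine.

What do the structures on the right look like? The ring is still whole and the chlorine is still in its place. N3 now bears O9, with a formal positive charge on N3 and a formal negative charge on O9. The former H9 is bonded to O1. C8-O1 drops to a single bond, and O5-C8 rises to a double bond.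

Where does the geometry of the path come from? The saddle point and the minima on both sides were optimised at B3LYP-D3(BJ)/def2-SVP, and every other level named below is a single point on those geometries. Three questions are open at each level: how high is the saddle point, what separates the two sides of the reaction, and how far does the barrier differ from the one at the geometry's own level?

Energies now enter, and for them unless the sentence names something else, read every energy as electronic energy at B3LYP-D3(BJ)/def2-SVP in the gas phase and every barrier as measured from the separated molecules.

How high is the saddle point at the geometry's own level? The calculation gives a barrier of 5.8 kcal/mol at B3LYP-D3(BJ)/def2-SVP in the gas phase, in electronic energy, above the separated molecules. And the two sides of the reaction? Between them lies a reaction energy of -28.1 kcal/mol at B3LYP-D3(BJ)/def2-SVP in the gas phase, in electronic energy, between the separate, relaxed molecules of the two sides.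

What does PBE0-D3(BJ)/def2-SVP make of the saddle point? A single point there yields a barrier of 9.4 kcal/mol at PBE0-D3(BJ)/def2-SVP//B3LYP-D3(BJ)/def2-SVP in the gas phase, in electronic energy, above the separated molecules. How far is that from the geometry's own level? Set against B3LYP-D3(BJ)/def2-SVP, PBE0-D3(BJ)/def2-SVP//B3LYP-D3(BJ)/def2-SVP raises the barrier, counted from the separated molecules, by 3.6 kcal/mol; both barriers are in electronic energy in the gas phase. For the two sides of the reaction, the single points come to a reaction energy of -30.0 kcal/mol at PBE0-D3(BJ)/def2-SVP//B3LYP-D3(BJ)/def2-SVP in the gas phase, in electronic energy, between the separate, relaxed molecules of the two sides.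

One level remains, ωB97X-D/def2-SVP, and the same questions go to it. For the saddle point it yields a barrier of 14.0 kcal/mol at ωB97X-D/def2-SVP//B3LYP-D3(BJ)/def2-SVP in the gas phase, in electronic energy, above the separated molecules. How far is this from the geometry's own level? Set against B3LYP-D3(BJ)/def2-SVP, ωB97X-D/def2-SVP//B3LYP-D3(BJ)/def2-SVP raises the barrier, counted from the separated molecules, by 8.2 kcal/mol; both barriers are in electronic energy in the gas phase. Across the two sides of the reaction, the calculation arrives at a reaction energy of -28.3 kcal/mol at ωB97X-D/def2-SVP//B3LYP-D3(BJ)/def2-SVP in the gas phase, in electronic energy, between the separate, relaxed molecules of the two sides.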